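The bonds to be made and broken stand in the labels of `C=[C:6]=[CH:7][CH:4](N)[OH:9]>>C=[C:6]([OH:9])/[CH:7]=[CH:4]\N`: C6-O9 has to be made and C4-O9 has to be broken. The steps of one class all share one pattern of changing bonds between the same elements; in this step a carbon-oxygen bond forms, a carbon-oxygen bond breaks, a carbon-carbon single bond becomes a double bond and a carbon-carbon double bond becomes a single bond; the members are steps that start from one molecule, taken from two public data sets and computed anew. The sorting looks at the changing bonds and at which of them share an atom, at nothing beyond in the molecule; the members hold up to 10 non-hydrogen atoms. The reactant, `C=[C:6]=[CH:7][CH:4](N)[OH:9]`, is an open chain of four carbon atoms with an allene unit at one end: a terminal methylene carbon is double-bonded to C6, and C6 is double-bonded to C7. C6 is the central allene carbon and carries no hydrogen; C7 carries one hydrogen and is single-bonded to C4. C4 is a saturated carbon bearing an amino group, the hydroxyl oxygen O9 and one hydrogen. O9 carries its own hydrogen and stands three bonds away from C6 along the chain. The oxygen has to pass from C4 to C6 across C7. At the saddle point the reacting atoms C6, C7, C4 and O9 form a ring of four atoms. C6-C7 drops to a single bond, and C7-C4 rises to a double bond. The product, `C=[C:6]([OH:9])/[CH:7]=[CH:4]\N`, is an open-chain diene: C6 now bears the hydroxyl group as an enol oxygen, and C4, double-bonded to C7, bears the amino group as an enamine nitrogen. Gas phase, electronic energies, barriers from the minimum at the reactant end of the path; the geometries come from B3LYP-D3(BJ)/def2-SVP. Between B3LYP-D3(BJ)/def2-SVP and ωB97M-V/def2-TZVP this step's barrier moves by +2.3 kcal/mol: from 52.9 kcal/mol to 55.2 kcal/mol. Over 302 steps of the class, computed alike, that change has a median of +0.7 kcal/mol; its middle eight tenths run from -1.5 kcal/mol to +4.4 kcal/mol: this step lies inside that span. The class's median move, +0.7 kcal/mol, is smaller than the allowance, so it is the allowance that counts; for a next step of this class computed alike, add the class's median to its barrier at B3LYP-D3(BJ)/def2-SVP and allow 3.7 kcal/mol either way for the barrier at ωB97M-V/def2-TZVP: the sum lay that near in eight of ten or more of the steps counted. Two distances for this step: 2.3 kcal/mol between its barriers at B3LYP-D3(BJ)/def2-SVP and at ωB97M-V/def2-TZVP as they stand, 1.6 kcal/mol once the median is added (53.6 kcal/mol): the latter is within the allowance. This step is one of the 302 steps counted.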